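Let us put the step on the board: `[CH:7]([CH2:9][O:1][c:4]1c2ccccc2c(c([cH:2]1)S(c1c(Cl)cc(cc1)N)(=O)=O)O)=[CH2:5]>>c1c2[C:4]([C@@H:2]([CH2:5][CH:7]=[CH2:9])C(S(=O)(=O)c3c(Cl)cc(N)cc3)=C(O)c2ccc1)=[O:1]`. We have to make C5-C2 and break C9-O1. The step is a Claisen rearrangement of an allyl aryl ether.

What sits around those atoms? In the reactant, O1 stands on the ring carbon C4 and holds the allyl chain through C9, with C7 in the middle and C5 as the terminal methylene. C2 is the ring carbon next to C4, and it carries one hydrogen. The other neighbour of C2 is the ring carbon bearing the sulfonyl group, whose aryl ring has a chlorine and an amino group. Next to that sulfonyl carbon stands the ring carbon with the hydroxyl group.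

Now we read across to the product. O1-C4 becomes double, C4-C2 falls to a single bond, C7-C9 becomes a double bond, and C5-C7 falls to a single bond. C2 carries its hydrogen and the allyl chain, joined through C5.

That gives us our questions. How long are C5-C2 and C9-O1 in the transition state? What are the bond orders in that picture? How high is the barrier, and where does the step finish?

The bond that has to go shows a C9-O1 distance of 1.44 Å at the reactant end. The two reacting bonds come out with a C5-C2 distance of 2.19 Å and C9-O1 at 1.99 Å at the transition state. The new bond has C5-C2 at 1.55 Å at the path's product end.

Let us turn to the bonds themselves, where the bond orders are of Wiberg's kind, computed with GFN2-xTB. The two reacting bonds have a C5-C2 bond order of 0.32 at the saddle and a C9-O1 bond order of 0.38. Around C4, we read a C4-C2 bond order of 1.28 and an O1-C4 bond order of 1.40. The allyl chain shows a C7-C9 bond order of 1.43 and a C5-C7 bond order of 1.51.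

That leaves the energies. The source of the energies and structures is OrbMol v2, which is a neural network potential. For the numbers we need here, the scale is gas-phase electronic energy, from the path's first minimum, where nothing else is named. How high is the saddle point? The computation returns a 30.3 kcal/mol barrier. And where does the step finish? It comes out with a reaction energy of -5.4 kcal/mol, from start to end of the path. The barrier comes from a single initial conformer. The potential aims to copy ωB97M-V in def2-TZVPD. The energy of the saddle point was lowered by three tenths of a kcal/mol, a shift fitted to DFT on related steps.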